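Start from the drawing: `CO[c:4]1[cH:9][cH:7]o[cH:5]1.CCOC(=O)C[CH:6]=[O:3]>>CCOC(=O)C[C@H:6]1[C@H:7]2O[C@H:5]([C:4](OC)=[CH:9]2)[O:3]1`. The furan `CO[c:4]1[cH:9][cH:7]o[cH:5]1` carries a methoxy group on C4, and C4 is bonded to C5, one of the two ring carbons that take a new bond; C7 is the other. The aldehyde `CCOC(=O)C[CH:6]=[O:3]` brings C6 and O3. Two bonds form, C7-C6 and C5-O3. In the drawn product C9-C4 rises to a double bond, while C7-C9, C4-C5 and C6-O3 each drop to a single bond.

The second member is drawn as `CO[c:4]1[cH:9][cH:7]o[cH:5]1.FC[CH:6]=[O:3]>>CO[C:4]1=[CH:9][C@@H:7]2O[C@H:5]1[O:3][C@H:6]2CF`. Same furan in both. The one change sits on the carbon next to C6: the ethoxycarbonyl member has the ester group there, and the fluoro member, `O=CCF`, has a fluorine.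

From the structures one would expect the barrier to hang on how electrophilic C6 is. The forecaster reasoned that anything draining electron density from C6 should speed the step. It reasoned that the fluorine, right on the carbon next to C6, would pull strongly on C6. It mistakenly placed the ester group one carbon further out, though that group also sits on the carbon next to C6, and so it reasoned that the ester's pull should be weaker. The forecaster expected the fluoro member to have the lower barrier, and it guessed a figure for the gap.

Unless something else is named, barriers are counted from the separated molecules and given in electronic energy, in the gas phase, at ωB97M-V/def2-TZVP//B3LYP-D3(BJ)/def2-SVP. On the direction, the blind forecast that the fluoro member would have the lower barrier holds: the barrier in electronic energy above the separated molecules at ωB97M-V/def2-TZVP//B3LYP-D3(BJ)/def2-SVP in the gas phase for the ethoxycarbonyl member, 23.1 kcal/mol, is higher than that for the fluoro member, 20.9 kcal/mol. The blind forecast of 2.0 kcal/mol for the gap by which the fluoro member would lie below the other, both barriers taken in electronic energy above the separated molecules at ωB97M-V/def2-TZVP//B3LYP-D3(BJ)/def2-SVP in the gas phase, came out 0.2 kcal/mol too small, which counts as a hit. For the pair as drawn, the calculation says that the barrier in electronic energy above the separated molecules at ωB97M-V/def2-TZVP//B3LYP-D3(BJ)/def2-SVP in the gas phase of the ethoxycarbonyl member lies 2.2 kcal/mol above that of the fluoro member.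

Now each transition state. In both members the reacting atoms form a ring of six atoms, exo. The bond orders are of Wiberg's kind, in the IAO basis, at B3LYP-D3(BJ)/def2-SVP. The changed group stands next to C6. The bond to ask about is C7-C6, then C5-O3. Taking the members in turn, at the transition state of the ethoxycarbonyl member, C7-C6 is further along than C5-O3, and C7-C6 is further along than C5-O3 at the transition state of the fluoro member. Side by side, the two members are about the same in the C7-C6 distance, the C5-O3 distance, the share of its change in bond order that C7-C6 has made and the share of its change in bond order that C5-O3 has made, all at the transition state. As for the place on the path, the transition state is central in both members.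

Where the step ends: the reaction energy in electronic energy between the separate, relaxed molecules of the two sides at ωB97M-V/def2-TZVP//B3LYP-D3(BJ)/def2-SVP in the gas phase for the fluoro member, -7.5 kcal/mol, is lower than that for the ethoxycarbonyl member, -6.0 kcal/mol. To see how far the effect hangs on the level, the barrier in electronic energy above the separated molecules at B3LYP-D3(BJ)/def2-SVP in the gas phase for the fluoro member, 18.1 kcal/mol, is lower than that for the ethoxycarbonyl member, 20.9 kcal/mol.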